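Two bonds have to be made in `C[N-:2][N+:7]#[C:3]C(F)(F)F.Clc1cccc([C:1]#[N:8])c1>>C[n:2]1[n:7][c:3](C(F)(F)F)[n:8][c:1]1-c1cccc(Cl)c1`: C3-N8 and N2-C1. As drawn, nothing has to come apart completely. C3-N7 and N8-C1 start out as triple bonds, and in the product both stand in the new five-membered ring. Reading the left-hand partner as a synthetic chemist does, N2 carries the methyl group and the formal negative charge, N7 carries the formal positive charge, and C3 carries the trifluoromethyl group. The right-hand partner brings C1 and N8 as its cyano group, with C1 attached to the chlorinated benzene ring.

As drawn, from left to right, this step is a 1,3-dipolar cycloaddition of a nitrile imine to a nitrile.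

The calculation locates a saddle point on the way to the product, and there the reacting atoms form a ring of five atoms. That structure and the minima on both sides were optimised at B3LYP-D3(BJ)/def2-SVP. Three plain questions come to mind when reading this as someone planning a reaction. How high is the saddle point above the two starting molecules? What do other levels give on those optimised structures? And how much energy separates the two sides of the equation?

A barrier is always a barrier at some level, so each number here needs its level attached. Energies are given in electronic energy at B3LYP-D3(BJ)/def2-SVP in the gas phase, unless something else is named, and a barrier is counted from the separated molecules. The level that supplied the structures arrives at a barrier of 3.9 kcal/mol in electronic energy above the separated molecules at B3LYP-D3(BJ)/def2-SVP in the gas phase. A single point with a second level brings a barrier of 3.6 kcal/mol in electronic energy above the separated molecules at PBE0-D3(BJ)/def2-SVP//B3LYP-D3(BJ)/def2-SVP in the gas phase. A single point with a third level brings a barrier of 8.8 kcal/mol in electronic energy above the separated molecules at ωB97X-D/6-311+G(d,p)//B3LYP-D3(BJ)/def2-SVP in the gas phase.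

Now for the two ends of the reaction. The level of the structures arrives at a reaction energy of -87.2 kcal/mol in electronic energy between the separate, relaxed molecules of the two sides at B3LYP-D3(BJ)/def2-SVP in the gas phase. The second level brings a reaction energy of -98.6 kcal/mol in electronic energy between the separate, relaxed molecules of the two sides at PBE0-D3(BJ)/def2-SVP//B3LYP-D3(BJ)/def2-SVP in the gas phase. The third level brings a reaction energy of -89.4 kcal/mol in electronic energy between the separate, relaxed molecules of the two sides at ωB97X-D/6-311+G(d,p)//B3LYP-D3(BJ)/def2-SVP in the gas phase.

That leaves the barriers, each set beside the one from the level of the structures. How far apart are they? Taking the levels in the same order, set against B3LYP-D3(BJ)/def2-SVP, PBE0-D3(BJ)/def2-SVP//B3LYP-D3(BJ)/def2-SVP moves the barrier, counted from the separated molecules, by 0.3 kcal/mol, which counts as about the same, both in electronic energy in the gas phase. For the last level, set against B3LYP-D3(BJ)/def2-SVP, ωB97X-D/6-311+G(d,p)//B3LYP-D3(BJ)/def2-SVP raises the barrier, counted from the separated molecules, by 4.9 kcal/mol, both in electronic energy in the gas phase.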